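In `O=[C:8](O[CH:7]=[CH2:1])[O:9]O>>O=[C:8]1O[CH:7]1[CH2:1][O:9]O`, the bonds to be made are C7-C8 and C1-O9, and the bond to be broken is C8-O9. This step is classed by the bonds that change in it: a carbon-carbon bond forms, a carbon-oxygen bond forms, a carbon-oxygen bond breaks and a carbon-carbon double bond becomes a single bond; the other members are steps that start from one molecule, taken from a public data set and computed anew, that share this pattern. Of a structure only the changing bonds, and which of them have an atom in common, decide on membership; 10 non-hydrogen atoms is the largest member's size. The reactant is an open chain with C8 at its centre, a carbonyl carbon that carries three oxygen atoms: the carbonyl oxygen, the oxygen that links C8 to C7, and O9. O9 is the inner oxygen of a hydroperoxy group, joined to C8 by a single bond. Beyond the linking oxygen stands a vinyl group: C7 bears one hydrogen, and C1, a methylene end, is joined to C7 by a double bond. C7 and C8 share the linking oxygen as a neighbour. C7-C1 drops to a single bond in the same step. At the saddle point the reacting atoms C1, C7, C8 and O9 form a ring of four atoms. New in the product is a three-membered ring of C7, C8 and the linking oxygen. C7 bears one hydrogen and, outside the ring, C1; C1 is a methylene carbon that bears the hydroperoxy group through O9; and C8 bears the carbonyl oxygen. The two barriers are taken from the minimum at the reactant end of the path; one level serves throughout, B3LYP-D3(BJ)/def2-SVP in the gas phase, for geometries and harmonic frequencies too; in this class one molecule passes through the saddle point. A barrier with zero-point energy is the electronic barrier plus the change in the energy that vibrations retain at absolute zero. With zero-point energy the barrier of this step reads 74.6 kcal/mol, in electronic energy 76.8 kcal/mol: they differ by the correction, -2.2 kcal/mol. Among 120 steps of this class the correction runs from -3.4 kcal/mol to -1.7 kcal/mol in four cases of five, with -2.5 kcal/mol as its median; the step told here lies inside that range. For a further step of the class: its electronic barrier less 2.5 kcal/mol, margin 0.9 kcal/mol: enough in at least four of five counted steps. Checked on this step itself: 74.3 kcal/mol from the rule, 74.6 kcal/mol from the calculation, a distance of 0.3 kcal/mol, inside the margin.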